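The question: in the step `COC(=O)[N-:7][N+:5](C)=[CH2:6].C[C:9]#[CH:1]>>COC(=O)[N:7]1[N:5](C)[CH2:6][CH:1]=[C:9]1C`, what sits at the reacting atoms of the two molecules, and which bonds change between them? As drawn, from left to right, this step is a 1,3-dipolar cycloaddition of an azomethine imine to an alkyne. In `[CH2:6]=[N+:5](C)[N-:7]C(=O)OC`, N7 carries a methoxycarbonyl group and a formal negative charge. Bonded to it stands N5, with a formal positive charge, a methyl group and a double bond to the methylene carbon C6. In `[CH:1]#[C:9]C`, which is propyne, C1 is the terminal alkyne carbon and bears one hydrogen, while C9 bears a methyl group. Two bonds form: C6-C1 joins the methylene carbon to the terminal alkyne carbon, and N7-C9 joins the negatively charged nitrogen to the methyl-bearing alkyne carbon. C6-N5 drops to a single bond, which leaves N5 with three single bonds and no formal charge. C1-C9, a triple bond in the alkyne, is a double bond in the product. That product, `COC(=O)[N:7]1[C:9](C)=[CH:1][CH2:6][N:5]1C`, is a five-membered ring of N7, N5, C6, C1 and C9. The geometries are those optimised in the gas phase, and a solvent model enters by single-point energies on them; every barrier here is an electronic energy at B3LYP-D3(BJ)/def2-SVP; every barrier is taken from the separated molecules. From a conductor-like polarizable continuum model of acetonitrile to the SMD (solvation model based on density) continuum model of acetonitrile this step's barrier goes from 6.4 kcal/mol to 5.5 kcal/mol, a shift of -0.9 kcal/mol with the change of model. Among the steps counted for the class, 207 in all, the shift of the barrier has -0.7 kcal/mol as its median and -1.3 kcal/mol to -0.3 kcal/mol as the span of eight in ten; this step belongs to those counted and lies within that span. Should a further step of the class come up, the class's rule gives that step's barrier in the SMD model of acetonitrile as the one in the conductor-like model of acetonitrile less 0.7 kcal/mol, the margin being 0.6 kcal/mol, the span's greatest distance from the median; no error of a continuum model is in that margin, only the spread of the shift; the margin of this class is larger than half of its median shift (0.6 kcal/mol against 0.7 kcal/mol): in eight of ten counted steps the barrier shifts the same way, by -1.3 kcal/mol at one end and -0.3 kcal/mol at the other. This step's barrier by the rule is 6.4 kcal/mol less 0.7 kcal/mol, which is 5.7 kcal/mol, beside 5.5 kcal/mol computed in the SMD model of acetonitrile, so that 0.2 kcal/mol lies between the two, inside the margin; without the 0.7 kcal/mol of the rule the gap is 0.9 kcal/mol.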